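`Clc1ccccc1[C:9]1=[CH:3][CH2:6][CH:5]=[CH:10][CH2:11]1`

Begin with what stands on the ring as drawn. C9 carries a chlorophenyl group, whose chlorine sits on the aryl carbon next to the one bonded to C9. C9 is doubly bonded to C3, and C5 and C10 share the second double bond of the six-membered ring. C11 stands next to C9 and next to C10. C6 lies across the ring from C11, between C3 and C5. These two are the saturated ring carbons. Each carries two hydrogens, and H11 on C11 and H6 on C6 are the ones that leave. The step as drawn is `Clc1ccccc1[C:9]1=[CH:3][CH2:6][CH:5]=[CH:10][CH2:11]1>>Clc1ccccc1-[c:9]1[cH:3][cH:6][cH:5][cH:10][cH:11]1.[H][H]`.

As drawn, from left to right, this step is a loss of dihydrogen from a cyclohexa-1,4-diene to an arene.

Which bonds have to change? Two bonds break, H6-C6 and C11-H11, and one forms, H6-H11, which leaves the ring as dihydrogen. The six ring bonds shift their order on the way to the arene, and the chlorophenyl group stays on C9. Three bonds are therefore the ones to watch on the way: the two that are lost and the one that is gained.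

How might such a ring give up its two hydrogens? The forecaster reasoned that a single cyclic transition state would suffice. It concluded that the path would run in one stage and that no intermediate would form.

How high should the pass be? The forecaster thought that two carbon-hydrogen bonds would have to weaken at once, and mistook them for strong ones, though both are doubly allylic and weak for their kind. It expected the new hydrogen-hydrogen bond and the forming ring to pay this back only afterwards. The forecaster argued that the chlorophenyl group would lower the barrier by a small amount.

In what sequence should the bonds move? The forecaster reasoned that the carbon-hydrogen bonds would have to lengthen substantially before the hydrogens came close enough to bond. It concluded that C11-H11 would change ahead of H6-H11.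

And where should the top of the path stand? The forecaster pictured a central transition state. It expected the two hydrogens to stand there still beyond their final distance.

With these questions set, the calculation can speak. For everything that comes next, unless something else is named, an energy here is an electronic energy at B3LYP-D3(BJ)/def2-SVP in the gas phase, and a barrier is counted from the minimum at the reactant end of the path. By bond order is meant the Wiberg bond order in the IAO basis, by charge the IAO charge.

Where does the transition state lie? The transition state lies at 36% of the stretch of the path in which the bonds change. The three bonds that carry H6 and H11 are the thing to look at in the molecule there, and at 36% of the stretch of the path in which the bonds change the electronic energy at B3LYP-D3(BJ)/def2-SVP in the gas phase is 45.7 kcal/mol above the minimum at the reactant end of the path, with H6-H11 at 1.03 Å (bond order 0.42), H6-C6 at 1.50 Å (0.46), C11-H11 at 1.50 Å (0.46). The blind forecast that the transition state would be central holds: judged by how far the bond changes have come, the transition state is central.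

How high is this pass? The climb to it comes out as a barrier in electronic energy above the minimum at the reactant end of the path at B3LYP-D3(BJ)/def2-SVP in the gas phase that comes to 45.7 kcal/mol. Beside it stands a barrier in electronic energy above the minimum at the reactant end of the path at ωB97M-V/def2-TZVP//B3LYP-D3(BJ)/def2-SVP in the gas phase that comes to 49.5 kcal/mol. The blind forecast of 42.0 kcal/mol for the barrier in electronic energy above the minimum at the reactant end of the path at B3LYP-D3(BJ)/def2-SVP in the gas phase lies 3.7 kcal/mol under the calculated value.

Do H6-C6 and C11-H11 change as a pair along the path? Along the path H6-C6 and C11-H11 change together. H6-C6 and C11-H11 are about equally far along at the transition state.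

How does C11-H11 stand against H6-H11 along the way? C11-H11 reaches half of its change at 36% of the stretch of the path in which the bonds change, and H6-H11 reaches half of its change at 39% of that stretch. The blind forecast that C11-H11 would change before H6-H11 along the path stays open: the calculation does not settle it.

Now the shape of the whole path. The forecast that the path would run in one stage holds: along the path the bonds change in one stage.

What remains of the two bonds to carbon toward the far end of the stretch, and how does the new bond between the hydrogens stand there? At 95% of the stretch of the path in which the bonds change the electronic energy at B3LYP-D3(BJ)/def2-SVP in the gas phase is 21.0 kcal/mol above the minimum at the reactant end of the path, with H6-H11 at 0.77 Å (bond order 0.93), H6-C6 at 2.10 Å (0.05), C11-H11 at 2.09 Å (0.05). At 95% of that stretch the path is not yet at its end: the energy there lies 25.0 kcal/mol above the minimum at the product end of the path. The calculation gives a reaction energy of -4.0 kcal/mol in electronic energy between the minima at the two ends of the path at B3LYP-D3(BJ)/def2-SVP in the gas phase.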